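`CCC(=O)[N-:9][N+:4](C)=[CH2:5].Cl[C:3]#[CH:6]>>CCC(=O)[N:9]1[N:4](C)[CH2:5][C:3](Cl)=[CH:6]1`

`COC(=O)[N-:9][N+:4](C)=[CH2:5].Cl[C:3]#[CH:6]>>COC(=O)[N:9]1[N:4](C)[CH2:5][C:3](Cl)=[CH:6]1`

The pair shown is made of two reactions of a single class: from left to right as drawn, a 1,3-dipolar cycloaddition of an azomethine imine to an alkyne each time.

One group is all that differs between the two structures: the ethyl member has an ethyl group on the carbonyl carbon, and the methoxy member has a methoxy group there. Left-hand side of each reaction: two molecules. One is the azomethine imine, a chain of N9, N4 and C5. N9 carries the acyl group and a negative formal charge, N4 carries a methyl group and a positive formal charge, and C5 is a methylene end double-bonded to N4. The other is the alkyne, with chlorine on C3 and hydrogen on C6. Right-hand side of each reaction: one molecule with a five-membered ring and no formal charges. For both members, two bonds form: C5-C3 and N9-C6. C5-N4 drops to a single bond. C3-C6 is triple on the left and double on the right. No pair of atoms bonded on the left comes apart. In each member the changed group is bonded to the carbonyl carbon, and that carbon is bonded to N9. This puts the group one atom removed from N9 on both sides, and on the right-hand side N9 is a ring atom.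

The reaction energies compared come from the single level B3LYP-D3(BJ)/def2-SVP, for the gas phase; one definition serves both members: right-hand side less left-hand side, taken between the separate, relaxed molecules of the two sides; the same structures, optimised at B3LYP-D3(BJ)/def2-SVP, are used for both kinds of energy, and the harmonic frequencies come from that level; reaction energies are ranked with their signs, the more negative being the lower, and not ranked at 1.0 kcal/mol or less apart; the conditions behind a free energy are an ideal gas at 1 atm for each molecule, and 298.15 K; a product that is one molecule has less free motion than the two reactants had, and only the free energy counts that loss of entropy.

In electronic energy, -69.3 kcal/mol is computed as the reaction energy of the ethyl member, -69.3 kcal/mol as that of the methoxy member: to the tenth the two values agree, too close to call.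

The ethyl member has a reaction energy of -52.7 kcal/mol in free energy, the methoxy member one of -53.9 kcal/mol, so that the methoxy member lies 1.2 kcal/mol lower.

Subtracting the ethyl member's reaction energy from the methoxy member's gives the energy of a formal exchange: the methoxy member's reaction forwards, the ethyl member's backwards.

The ethyl member's reaction energy shifts by +16.6 kcal/mol between electronic energy and free energy; the methoxy member's shifts by +15.4 kcal/mol; the difference between the two changes by 1.2 kcal/mol, from 0.0 kcal/mol to -1.2 kcal/mol.

In this class, where 79 pairs of 92 reactions are counted, the median sizes are 17.6 kcal/mol for the shift of a reaction energy and 0.7 kcal/mol for the change of a difference; in eight pairs out of ten the change stays at 1.1 kcal/mol or less; a lower member can be named in electronic energy in 55 pairs: in free energy the same member is lower in 54, the other in none, and the call is too close in 1; this pair was itself counted.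

In the case of one more pair from this class, no correction is applied: the difference in electronic energy is taken over in free energy, and eight times out of ten that misses by 1.1 kcal/mol or less; the ranking is kept in 54 of 55 ranked pairs; the 0.7 kcal/mol of a difference compares with 17.6 kcal/mol for a reaction energy on its own: at least double; the accuracy of the harmonic treatment is not what these counts test.

In this pair the difference changes by 1.2 kcal/mol, outside the rule's 1.1 kcal/mol; in electronic energy no lower member can be named, while in free energy the methoxy member lies lower.

How often such an estimate holds was counted on some computed cases of the class; for further cases it may hold less often.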